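Question: for the step `[H]/N=C1\[CH:5]([NH2:4])[C:3]1(C)/[C:2](C)=[N:9]/[H]>>[H]/N=C(\[CH:5]=[N:4]\[H])[C:3](C)=[C:2](C)[NH2:9]`, what do the structures alone suggest about the barrier and the transition state, and what does the calculation give?

The forecaster thought at once of a retro-ene type fragmentation of a three-membered ring. The drawn structures set the frame. In the reactant `[H]/N=C1\[CH:5]([NH2:4])[C:3]1(C)/[C:2](C)=[N:9]/[H]` a ring of three carbon atoms carries an exocyclic imine on one carbon, an amino group on C5, and a methyl group plus an acetimidoyl group on C3. In the product `[H]/N=C(\[CH:5]=[N:4]\[H])[C:3](C)=[C:2](C)[NH2:9]` the ring is gone. C3-C5 breaks, N4-H4 breaks, and N9-H4 forms. C5-N4 rises to a double bond, C3-C2 rises to a double bond, and C2-N9 drops to a single bond. The reacting atoms H4, N4, C5, C3, C2 and N9 make up a ring of six atoms at the transition state.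

The forecaster reasoned that electrons would run from the lone pair of the amino nitrogen through the breaking ring bond into the imine of the side chain. It reasoned that the small ring would give way readily, and that the exocyclic imine and the methyl group would weaken the breaking bond further. The forecaster expected the conjugated open-chain product to make the reaction strongly favourable in energy. To the forecaster, fragmentations of this kind with a good donor group should have moderate barriers, and the barrier was guessed on that footing. On the position of the saddle point the forecaster guessed a central transition state. The ring bond was expected to be clearly stretched there. The forecaster pictured the hydrogen as noticeably pulled away from N4, and it expected the hydrogen to be still closer to N4 than to N9.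

Now the computed geometry, starting with the ring bond. The optimised structures have C3-C5 at 1.64 Å at the reactant end of the path and C3-C5 at 2.01 Å at the transition state. On this distance, the forecast of 2.10 Å for C3-C5 came out 0.09 Å too long, which counts as a hit. The next bond to ask about is the one that holds the migrating hydrogen. The calculation finds N4-H4 at 1.03 Å at the reactant end of the path and N4-H4 at 1.04 Å at the transition state. The forecast of 1.30 Å for N4-H4 came out 0.26 Å too long. On the receiving side the saddle point shows N9-H4 at 1.82 Å, against N9-H4 at 1.03 Å at the product end of the path.

How does the molecule move as it crosses the saddle point? The transition state has a single imaginary frequency of 220i cm-1. In that motion C3-C5 makes up 68% of the stretching of the three forming and breaking bonds in the imaginary mode, while N4-H4 makes up 1% of the stretching of the three forming and breaking bonds in the imaginary mode.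

How far have the bonds come? A word on definitions is needed here: the bond orders are of Wiberg's kind, in the IAO basis and the charges are IAO charges, at B3LYP-D3(BJ)/def2-SVP. By this count C3-C5 has made 37% of its change in bond order at the transition state, whereas N4-H4 has made 11% of its change in bond order and N9-H4 has made 9% of its change in bond order. The bonds that only change their order stand at C5-N4 with a bond order of 1.31, C3-C2 with a bond order of 1.18 and C2-N9 with a bond order of 1.69. As for the sequence, along the path N4-H4 lags behind C3-C5, and along the path N4-H4 and N9-H4 change together. The path runs in one stage. Over the whole set, the three forming and breaking bonds have made 19% of their change in bond order on average at the transition state. Regarding the place of the saddle point on the path, the blind forecast that the transition state would be central does not hold: this is an early transition state.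

The charges on the two nitrogen atoms can be followed from the reactant to the saddle point. The amino nitrogen appears as N4 with a charge of -0.52 e at the reactant end of the path and N4 with a charge of -0.44 e at the transition state. The imine nitrogen appears as N9 with a charge of -0.47 e at the reactant end of the path and N9 with a charge of -0.51 e at the transition state.

The energies remain. For these, the level is ωB97M-V/def2-TZVP//B3LYP-D3(BJ)/def2-SVP in the gas phase and the energies are given in electronic energy, unless something else is named; a barrier is counted from the minimum at the reactant end of the path. The two ends of the path are linked by a reaction energy in electronic energy between the minima at the two ends of the path at ωB97M-V/def2-TZVP//B3LYP-D3(BJ)/def2-SVP in the gas phase that comes to -18.6 kcal/mol. The climb to the saddle point comes out as an 8.7 kcal/mol barrier in electronic energy above the minimum at the reactant end of the path at ωB97M-V/def2-TZVP//B3LYP-D3(BJ)/def2-SVP in the gas phase. The blind forecast of 24.0 kcal/mol for the barrier in electronic energy above the minimum at the reactant end of the path at ωB97M-V/def2-TZVP//B3LYP-D3(BJ)/def2-SVP in the gas phase came out 15.3 kcal/mol too high.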